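`C=C([C:5](C)=[C:9]=[CH2:4])[N:1](C)C`

The bond to make is N1-C9 and the double bond to give up is C9-C5, in the reaction `C=C([C:5](C)=[C:9]=[CH2:4])[N:1](C)C>>C=C1[C-:5](C)[C:9](=[CH2:4])[N+:1]1(C)C`. This step is classed by the bonds that change in it: a carbon-nitrogen bond forms and a carbon-carbon double bond becomes a single bond; the other members are steps that start from one molecule, taken from a public data set and computed anew, that share this pattern. For the class it counts which bonds change and which of them share an atom, nothing else in the molecule; no member has more than 10 non-hydrogen atoms.

The reactant is a single open-chain molecule with an allene at one end. C9 is the central allene carbon: it bears no hydrogen and has a double bond to C5 and a double bond to C4. C4 is a methylene end. C5 bears a methyl group and has a single bond to a further carbon, which has no label. That unlabelled carbon carries a methylene group through a double bond, and it also carries N1. N1 is an amine nitrogen with three single bonds to carbon: two to methyl groups and one to the unlabelled carbon. Along the chain, C5 and the unlabelled carbon stand between C9 and N1.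

In the step, N1-C9 forms, joining the amine nitrogen to the central allene carbon, and C9-C5 drops to a single bond. The product holds a new four-membered ring made up of N1, C9, C5 and the unlabelled carbon. N1 now bears four bonds to carbon and a formal positive charge. C5 bears a formal negative charge. C9 now bears N1, C5 and, through a double bond, the methylene end C4.

Measured from the minimum at the reactant end of the path, the two barriers share one level, B3LYP-D3(BJ)/def2-SVP, which also gave geometries and harmonic frequencies; the gas counts as ideal, 1 atm, 298.15 K; in this class one molecule passes through the saddle point. A Gibbs free energy of activation adds to the electronic barrier the changes in zero-point energy, thermal enthalpy and, times minus the temperature, entropy. This step's barrier: 32.4 kcal/mol in electronic energy, 31.5 kcal/mol in free energy; the correction is -0.9 kcal/mol. The class is counted over 77 steps: their median correction is -1.3 kcal/mol, and four in five of them fall between -2.6 kcal/mol and 0.0 kcal/mol; the step told here lies inside that range. With only the electronic barrier of a further step in hand: take off 1.3 kcal/mol, keep 1.3 kcal/mol as margin; at least four of five counted steps lay inside. Applied here the rule yields 31.1 kcal/mol, the calculation 31.5 kcal/mol; that leaves 0.4 kcal/mol, which is inside the margin.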